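Notes to self on a hydrogen shift between two neighbouring carbons, `[H]/[O+]=[C-:3]/[CH:9]=C\N>>NC=[C:9]=[CH:3]O`.

What sits where in the reactant `[H]/[O+]=[C-:3]/[CH:9]=C\N`: C3 is drawn with a formal negative charge and is double-bonded to an oxygen that carries a hydrogen and a formal positive charge. C3 is also bonded to C9. C9 bears H9 and is double-bonded to a further carbon, which carries the amino group. In the product `NC=[C:9]=[CH:3]O` the oxygen is a plain hydroxyl group on C3, the former H9 now sits on C3, and C9 is the middle carbon of two cumulated double bonds.

Bookkeeping, set side by side from the two drawings. C3-H9 forms. C9-H9 breaks. C3-C9 rises to a double bond. The three reacting atoms C3, C9 and H9 make a three-membered ring at the saddle point, and nothing outside that ring changes its partners.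

What one would expect from the structures alone. The forecaster reasoned that C3 is a carbene centre with a lone pair and an empty orbital. It reasoned that the hydroxyl oxygen and the amino-substituted double bond would both feed electrons into that empty orbital, so that the reactant should be stabilised. The forecaster argued that giving up this stabilisation should cost energy. It thought that the compact three-centre arrangement and a stable product should keep the cost in check, and its guess for the barrier was made on that balance. For the geometry, the forecaster pictured H9 bridging the two carbons, with the old bond expected to be stretched and the new one expected to be still somewhat long. The forecaster concluded that the breaking bond would be further along than the forming one.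

Now the saddle point itself. For the two bonds to H9 the calculation gives this result: C3-H9 at the transition state, 1.32 Å, and C9-H9, 1.32 Å, are about the same. On the forming bond, the blind forecast of 1.38 Å for C3-H9 at the transition state came out 0.06 Å too long, which counts as a hit. On the breaking bond, the forecast of 1.32 Å for C9-H9 came out exactly right, which counts as a hit.

How far has each bond come? A definition is needed for that: by bond order is meant the Wiberg bond order in the IAO basis, by charge the IAO charge, at B3LYP-D3(BJ)/def2-SVP on the data set's geometries. The calculation gives a C3-H9 bond order of 0.46 at the transition state and a C9-H9 bond order of 0.43. Expressed as shares of the change, C3-H9 has made 48% of its change in bond order, and C9-H9 has made 54% of its change in bond order. The carbon-carbon edge of the ring shows a C3-C9 bond order of 1.55. The blind forecast that C9-H9 would be further along than C3-H9 at the transition state has the numbers leaning in its favour: they put C9-H9 ahead, though not by enough on every measure for a firm call. As to where the saddle point stands between the two sides, on average the two forming and breaking bonds stand at 51% of their change in bond order at the transition state, and the saddle point is central.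

What does H9 look like while it bridges? The calculation gives a charge of 0.23 e on H9 at the transition state, next to a charge of -0.11 e on C3 and a charge of -0.13 e on C9.

Only now the energies, and the convention comes with them: the level is B3LYP-D3/TZVP in the gas phase and the energies are given in electronic energy, unless something else is named; a barrier is counted from the reactant as the data set optimised it on its own. The energies are the RGD1 data set's own, at B3LYP-D3/TZVP; the set assigned the saddle point to this reaction with a trained classifier and reports no path followed from it at a DFT level; bond orders and charges are ours, at B3LYP-D3(BJ)/def2-SVP on the data set's geometries. For the forward step the calculation gives a barrier of 48.3 kcal/mol in electronic energy at B3LYP-D3/TZVP in the gas phase (above the reactant as the data set optimised it on its own). The blind forecast of 28.0 kcal/mol for the barrier in electronic energy at B3LYP-D3/TZVP in the gas phase (above the reactant as the data set optimised it on its own) came out 20.3 kcal/mol too low. For the two sides the calculation gives a reaction energy of -11.2 kcal/mol in electronic energy at B3LYP-D3/TZVP in the gas phase (between the molecules of the two sides, each as the data set optimised it on its own). For the way back the calculation gives a 59.6 kcal/mol reverse barrier in electronic energy at B3LYP-D3/TZVP in the gas phase (above the product as the data set optimised it on its own).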